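Student: How high does the barrier come out when propyne inserts into the carbon-carbon bond of this imino acid, and how far off was a forecast made from the drawings alone?

Let us begin with what the forecaster could see, and what not. It saw the two reactants, `C[C:6]#[CH:1]` and `[H]/N=[CH:3]/[C:4](=O)O`, and the one product, `[H]/N=[CH:3]\[C:6](C)=[CH:1]/[C:4](=O)O`. It was told which bonds change. It saw no length, no bond order, no charge and no energy from the calculation.

Read the drawings yourself. In the alkyne, C1 is the terminal carbon and C6 bears the methyl group. In the other reactant, C3 is the imine carbon and C4 is the carbon of the acid group, and the two are joined by a single bond. Between the reactants and the product C6-C3 forms, C1-C4 forms and C4-C3 breaks. The triple bond C6-C1 drops to a double bond in the drawing of the product. The four reacting atoms make up a ring of four atoms at the transition state.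

Now the forecast. The forecaster reasoned that a single bond adding across a triple bond in a four-membered arrangement would have poor orbital overlap and no catalyst to help. It therefore expected a very demanding climb. The forecaster thought that the unsaturated carbons at both ends of the breaking bond would help somewhat, so that the climb should stay below what a saturated carbon-carbon bond would need. The forecaster judged the imine carbon to be the better electrophile, and it expected the contact of the acid carbon with the terminal alkyne carbon to be rather long at the transition state. The breaking bond, it reasoned, should be noticeably stretched but not completely cleaved. The forecaster argued that the energy released would speak for an early transition state and that the heavy distortion would speak against one. Its committed guess was a central transition state.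

The RGD1 data set gives the saddle point and the energies: electronic energies at B3LYP-D3/TZVP in the gas phase, each side as the set optimised it, each molecule on its own. Ours, on the set's geometries, are the bond orders (Wiberg, IAO basis) and the IAO charges, at B3LYP-D3(BJ)/def2-SVP. The set assigned the saddle point to this reaction with a trained classifier, and it reports no path followed from it at a DFT level.

Take the geometry of the four-membered ring. The optimised saddle point has a C1-C4 distance of 1.56 Å at the transition state. For this forming bond, the forecast of 2.10 Å for C1-C4 is 0.54 Å longer than the calculated value. The bond between the imine carbon and the acid carbon comes next: the same structure shows a C4-C3 distance of 1.77 Å. The forecast of 2.00 Å for C4-C3 is 0.23 Å longer than the calculated value. The remaining contact of the ring appears as a C6-C3 distance of 2.24 Å.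

The bond orders say how much of each change is present in this one picture. On the two forming bonds: C1-C4 stands at 82% of its change in bond order, and C6-C3 stands at 19% of its change in bond order. For the breaking bond, C4-C3 stands at 37% of its change in bond order. The alkyne bond itself appears as C6-C1 with a bond order of 2.03. The three forming and breaking bonds have made 46% of their change in bond order on average. As to where the saddle point stands between the two sides, the blind forecast that the transition state would be central holds: the saddle point is central.

Now to your question about the energies. The balance of the two sides is a reaction energy of -40.6 kcal/mol. For the back reaction the data set has a reverse barrier of 115.0 kcal/mol above the product. In the forward direction the calculation gives a barrier above the separate reactants that comes to 74.4 kcal/mol. Against that number, the blind forecast of 88.0 kcal/mol for the barrier lies 13.6 kcal/mol over the calculated value.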